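`O=[C:9]=[C:2](Cl)Cl.Clc1cccc(C[C:6]#[CH:3])c1`

Two chlorine atoms sit on C2 of the ketene `O=[C:9]=[C:2](Cl)Cl`, and that carbon is doubly bonded to C9, which carries the oxygen. The alkyne `[CH:3]#[C:6]Cc1cccc(Cl)c1` ends in C3, a carbon with one hydrogen. Its other alkyne carbon, C6, bears a methylene group, and that methylene links it to a benzene ring with one chlorine meta to the link. With labels on the reacting atoms, the step is `O=[C:9]=[C:2](Cl)Cl.Clc1cccc(C[C:6]#[CH:3])c1>>O=[C:9]1[C:2](Cl)(Cl)[C:6](Cc2cccc(Cl)c2)=[CH:3]1`. As drawn, from left to right, this step is a [2+2] cycloaddition of a ketene with an alkyne to a cyclobutenone.

Which bonds form between the two molecules? There are two. C2-C6 forms between the chlorine-bearing carbon of the ketene and the substituted carbon of the alkyne. C9-C3 forms between the carbon that carries the oxygen and the alkyne carbon that carries the hydrogen.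

What happens to the bonds that link these atoms within each molecule? C2-C9 drops to a single bond. C3-C6, drawn triple in the alkyne, is drawn double on the product side.

What is new in the product? The molecule `O=[C:9]1[CH:3]=[C:6](Cc2cccc(Cl)c2)[C:2]1(Cl)Cl` holds a four-membered ring of carbon atoms, closed by the new bonds. C2 now has four single bonds: to its two chlorines, to C9 and to C6. C9 is a ring carbonyl carbon between C2 and C3. C6 and C3 are the ends of the ring double bond, C6 with the side chain and C3 with its hydrogen.

The two barriers are taken from the separated molecules; one level serves throughout, B3LYP-D3(BJ)/def2-SVP, for geometries and harmonic frequencies too; free energies are for ideal gases at 1 atm each, 298.15 K; in this class two molecules meet at the saddle point. A free energy of activation holds more than the electronic barrier: the changes in zero-point energy and thermal enthalpy, and the entropy change times minus the temperature.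

This step has an electronic barrier of 7.4 kcal/mol; in free energy it stands at 20.1 kcal/mol: a correction of +12.7 kcal/mol. At the saddle point the two partners travel and tumble as one body; the free motion that is lost shows in the entropy term, +12.7 kcal/mol by itself.

With 102 of the class's steps counted the median correction is +12.4 kcal/mol; four in five range from +10.4 kcal/mol to +14.0 kcal/mol; the step told here lies inside that range. Adding 12.4 kcal/mol to the electronic barrier of each of these steps gave the one in free energy to within 2.0 kcal/mol in at least four cases in five: the margin to keep. Checked on this step itself: 19.8 kcal/mol from the rule, 20.1 kcal/mol from the calculation, a distance of 0.3 kcal/mol, inside the margin.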